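Two bonds have to be made in `COC(=O)[CH:4]=[N+:7]=[N-:9].Brc1ccc(C[C:6]#[CH:3])cc1>>COC(=O)[C@@H:4]1[N:7]=[N:9][C:6](Cc2ccc(Br)cc2)=[CH:3]1`: C4-C3 and N9-C6. None has to be broken outright. C4-N7, drawn double in the diazo compound, drops to a single bond, and C3-C6, drawn triple in the alkyne, is drawn double in the product. The formal charges on N7 and N9 are gone from the drawing of the product, and C4, N7, N9, C6 and C3 make up a ring of five atoms there. C4 keeps its ester group, and C6 carries the methylene link to the bromophenyl ring.

As drawn, from left to right, this step is a 1,3-dipolar cycloaddition of a diazo compound to an alkyne.

At the transition state the reacting atoms form a ring of five atoms, with the carbonyl group on C4 s-trans. What, then, is the barrier of this step? From which point on the path is it counted, and how does its value depend on the level of theory applied to one and the same set of geometries?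

Unless something else is named, an energy here is an electronic energy at ωB97M-V/def2-TZVP on geometries from B3LYP-D3(BJ)/def2-SVP in the gas phase and a barrier is counted from the separated molecules. The saddle point of the step carries a barrier of 18.4 kcal/mol in electronic energy above the separated molecules at ωB97M-V/def2-TZVP//B3LYP-D3(BJ)/def2-SVP in the gas phase.

The separated molecules are one possible zero. The other is the complex that the two molecules form at the reactant end of the path. The same saddle point also carries a barrier of 25.7 kcal/mol in electronic energy above the complex of the two partners at ωB97M-V/def2-TZVP//B3LYP-D3(BJ)/def2-SVP in the gas phase. How far apart do the two zeros lie at the level of the geometries themselves? Counted from the complex of the two partners the barrier in electronic energy at B3LYP-D3(BJ)/def2-SVP in the gas phase is 9.9 kcal/mol higher than counted from the separated molecules. The depth of the complex is no sharp number here: in a double-zeta basis close partners borrow each other's basis functions, and that lowers both the complex and the transition state by a few kcal/mol against the separated molecules.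

Now the level of theory, with every geometry held fixed. On the geometries optimised at B3LYP-D3(BJ)/def2-SVP, the saddle point's and those of the minima on both sides, the barrier in electronic energy above the separated molecules in the gas phase comes to 13.7 kcal/mol at B3LYP-D3(BJ)/def2-SVP, 22.9 kcal/mol at B3LYP/6-31G(d), 12.1 kcal/mol at B3LYP-D3(BJ)/6-31G(d) and 18.4 kcal/mol at ωB97M-V/def2-TZVP. Two of these entries can also be read as shifts against the geometries' own level. For the first of them, in electronic energy in the gas phase, the change from B3LYP-D3(BJ)/def2-SVP to B3LYP/6-31G(d)//B3LYP-D3(BJ)/def2-SVP raises the barrier, counted from the separated molecules, by 9.2 kcal/mol. For the second, in electronic energy in the gas phase, the change from B3LYP-D3(BJ)/def2-SVP to B3LYP-D3(BJ)/6-31G(d)//B3LYP-D3(BJ)/def2-SVP lowers the barrier, counted from the separated molecules, by 1.6 kcal/mol.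

Where does the step lead? The step closes with a reaction energy that comes to -37.7 kcal/mol in electronic energy between the minima at the two ends of the path at B3LYP-D3(BJ)/def2-SVP in the gas phase. The same two minima show a reaction energy that comes to -42.2 kcal/mol in electronic energy between the minima at the two ends of the path at ωB97M-V/def2-TZVP//B3LYP-D3(BJ)/def2-SVP in the gas phase.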